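Student: One saddle point, several numbers: what is "the barrier" of `C=CC[N+:5](=[CH2:2])[O-:8].CO/[CH:1]=[CH:9]/C#N>>C=CC[N:5]1[CH2:2][C@H:9](C#N)[C@@H:1](OC)[O:8]1`?

Tutor: Start with the bonds that have to be made and broken. C2-C9 forms and O8-C1 forms, which closes a ring of five atoms: N5, C2, C9, C1 and O8. C2-N5 drops to a single bond, and C9-C1 drops to a single bond. C1 carries the methoxy group and C9 the cyano group, and these two carbons stand next to each other in the new ring. The transition state is exo, with the cyano group as the reference.

The step drawn here, read from left to right, is a 1,3-dipolar cycloaddition of a nitrone to an alkene.

Now the open questions. How high does the saddle point stand above the two separated molecules? How does that height change from one kind of energy to the next? Where does the path end?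

Let us fix a starting point: unless something else is named, an energy here is an electronic energy at ωB97M-V/def2-TZVP on geometries from B3LYP-D3(BJ)/def2-SVP in the gas phase and a barrier is counted from the separated molecules. For this step the calculation gives an 8.2 kcal/mol barrier above the separated molecules, in electronic energy at ωB97M-V/def2-TZVP//B3LYP-D3(BJ)/def2-SVP in the gas phase.

Every number from here on belongs to the same saddle point, so walk through them one term at a time. Zero-point energy is the energy of vibration that a molecule retains even in its lowest vibrational state. With that term in place, the step has a 9.4 kcal/mol barrier above the separated molecules, in electronic energy with zero-point energy at ωB97M-V/def2-TZVP//B3LYP-D3(BJ)/def2-SVP in the gas phase. Enthalpy comes next, and here the step shows an 8.9 kcal/mol barrier above the separated molecules, in enthalpy at ωB97M-V/def2-TZVP//B3LYP-D3(BJ)/def2-SVP in the gas phase. Then comes free energy, where the calculation arrives at a 22.4 kcal/mol barrier above the separated molecules, in free energy (harmonic, 1 atm) at ωB97M-V/def2-TZVP//B3LYP-D3(BJ)/def2-SVP in the gas phase. Give the low vibrational modes a different treatment and the step has a 22.9 kcal/mol barrier above the separated molecules, in free energy (low modes after Grimme, 1 atm) at ωB97M-V/def2-TZVP//B3LYP-D3(BJ)/def2-SVP in the gas phase.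

The remaining choice is the standard state. With the harmonic treatment, that change brings a 20.5 kcal/mol barrier above the separated molecules, in free energy (harmonic, 1 M) at ωB97M-V/def2-TZVP//B3LYP-D3(BJ)/def2-SVP in the gas phase. With the other treatment of the low modes, the step shows a 21.0 kcal/mol barrier above the separated molecules, in free energy (low modes after Grimme, 1 M) at ωB97M-V/def2-TZVP//B3LYP-D3(BJ)/def2-SVP in the gas phase. The same climb can also be stated as a shift: the barrier, counted from the separated molecules, rises by 12.3 kcal/mol when free energy (harmonic, 1 M) takes the place of electronic energy at B3LYP-D3(BJ)/def2-SVP in the gas phase.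

That leaves the end of the path. The step has a -20.9 kcal/mol reaction energy between the minima at the two ends of the path, in electronic energy at B3LYP-D3(BJ)/def2-SVP in the gas phase. The path shows a -28.4 kcal/mol reaction energy between the minima at the two ends of the path, in electronic energy at ωB97M-V/def2-TZVP//B3LYP-D3(BJ)/def2-SVP in the gas phase.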